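Start with the bridgeheads of `N#C[C:9]1=[C:6](C#N)[C@H:2]2[CH2:8][CH2:7][C@@H:1]1[CH:3]=[C:11]2Cl`. C2 is bonded to C6, which carries a cyano group, and to C11, which carries the chlorine. C1 is bonded to C9, which carries the second cyano group, and to C3, which carries only a hydrogen. C6 and C9 are joined by a double bond, and so are C3 and C11. C7 and C8 are plain methylene carbons, with C7 tied to C1 and C8 tied to C2.

The step as drawn is `N#C[C:9]1=[C:6](C#N)[C@H:2]2[CH2:8][CH2:7][C@@H:1]1[CH:3]=[C:11]2Cl>>N#C[c:9]1[c:6](C#N)[cH:2][c:11](Cl)[cH:3][cH:1]1.[CH2:8]=[CH2:7]`.

As drawn, from left to right, this step is a retro-Diels-Alder loss of an alkene from a bicyclooctadiene to an arene.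

C1-C7 and C2-C8 break, and C7-C8 rises to a double bond. C7 and C8 leave as `C=C`, and the other six carbons remain as the ring of `N#Cc1ccc(Cl)cc1C#N`.

The forecaster thought that losing ethylene from such a cage would be demanding. It reasoned that the two cyano groups should weaken the breaking bonds by pulling density toward C6 and C9. It also reasoned that the new ring starting to form at the saddle point should ease the climb. The forecaster expected the fragmentation to release energy overall. It argued that the gain from the new ring and the opening of the cage should outweigh trading two single bonds for one double bond. It assumed that the unsubstituted parent would already run this way. It thought that the cyano groups would reinforce that gain slightly.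

Now to the calculation. Barriers are counted from the reactant at its lowest located minimum; unless something else is named they are given in electronic energy, in the gas phase, at ωB97M-V/def2-TZVP//B3LYP-D3(BJ)/def2-SVP. The calculation gives this step a barrier of 36.8 kcal/mol in electronic energy above the reactant at its lowest located minimum at ωB97M-V/def2-TZVP//B3LYP-D3(BJ)/def2-SVP in the gas phase. On the height of the climb, the blind forecast of 35.0 kcal/mol for the barrier in electronic energy above the reactant at its lowest located minimum at ωB97M-V/def2-TZVP//B3LYP-D3(BJ)/def2-SVP in the gas phase was 1.8 kcal/mol too low, which counts as a hit.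

The minimum at the reactant end of the path offers a starting point of its own, and counted from there the climb comes to a barrier of 36.8 kcal/mol in electronic energy above the minimum at the reactant end of the path at ωB97M-V/def2-TZVP//B3LYP-D3(BJ)/def2-SVP in the gas phase.

Then there is the method itself: the barrier in electronic energy above the reactant at its lowest located minimum in the gas phase, always with the saddle point and the minima on both sides as optimised at B3LYP-D3(BJ)/def2-SVP, comes to 30.9 kcal/mol at B3LYP-D3(BJ)/def2-SVP, 28.3 kcal/mol at B3LYP-D3(BJ)/def2-TZVP, 33.7 kcal/mol at M06-2X/def2-TZVP and 36.8 kcal/mol at ωB97M-V/def2-TZVP. Read against the level of the geometry, going from B3LYP-D3(BJ)/def2-SVP to B3LYP-D3(BJ)/def2-TZVP//B3LYP-D3(BJ)/def2-SVP, in electronic energy in the gas phase, lowers the barrier, counted from the reactant at its lowest located minimum, by 2.6 kcal/mol. In the same comparison, going from B3LYP-D3(BJ)/def2-SVP to M06-2X/def2-TZVP//B3LYP-D3(BJ)/def2-SVP, in electronic energy in the gas phase, raises the barrier, counted from the reactant at its lowest located minimum, by 2.8 kcal/mol.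

That leaves where the step ends. The path closes with a reaction energy of 3.5 kcal/mol in electronic energy between the minima at the two ends of the path at ωB97M-V/def2-TZVP//B3LYP-D3(BJ)/def2-SVP in the gas phase. The same path shows a reaction energy of -0.2 kcal/mol in electronic energy between the minima at the two ends of the path at B3LYP-D3(BJ)/def2-SVP in the gas phase. The products stand at a reaction energy of 6.8 kcal/mol in electronic energy between the separate, relaxed molecules of the two sides at ωB97M-V/def2-TZVP//B3LYP-D3(BJ)/def2-SVP in the gas phase. The blind forecast of -15.0 kcal/mol for the reaction energy in electronic energy between the separate, relaxed molecules of the two sides at ωB97M-V/def2-TZVP//B3LYP-D3(BJ)/def2-SVP in the gas phase was 21.8 kcal/mol too low.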